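`CO[C@@H:1](C)[CH2:4][O:2][CH:7]=[O:3]>>CO[C:1](C)=[CH2:4].[O:2]=[CH:7][OH:3]`

`CC[C@@H:1](C)[CH2:4][O:2][CH:7]=[O:3]>>CC[C:1](C)=[CH2:4].[O:2]=[CH:7][OH:3]`

Read from left to right, both reactions drawn here are of one class: each is an ester pyrolysis (syn elimination of an acid from a carboxylic or carbonic ester).

One change separates the two structures: C1 carries a methoxy group in the 2-methoxypropyl member and an ethyl group in the 2-methylbutyl member. That group sits directly on C1, one of the reacting atoms. Everything else is shared. Each molecule is a formate ester: O2 joins the methylene carbon C4 to the formyl carbon C7, O3 is the carbonyl oxygen on C7, and C1, next to C4, also bears a methyl group and H1. In both reactions the H1-C1 bond breaks, the H1-O3 bond forms and the C4-O2 bond breaks. C1-C4 rises to a double bond, O2-C7 rises to a double bond and C7-O3 drops to a single bond. The reacting atoms form a ring of six atoms at the transition state. The products are an alkene, with the changed group still on C1, and formic acid.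

For either member a barrier is the height above the reactant at its lowest located minimum; the kind of energy and the level stay the same throughout: electronic energy, at B3LYP-D3(BJ)/def2-SVP; the geometries come from the gas phase for both media; no lower barrier is named where the two lie within 1.0 kcal/mol. The barriers in the gas phase are 53.0 kcal/mol for the 2-methoxypropyl member and 49.8 kcal/mol for the 2-methylbutyl member; the gap is 3.2 kcal/mol, and the lower barrier is the 2-methylbutyl member's. The 2-methoxypropyl member's barrier stands at 52.6 kcal/mol and the 2-methylbutyl member's at 49.4 kcal/mol in a conductor-like polarizable continuum model of toluene: the two lie 3.2 kcal/mol apart, and the 2-methylbutyl member has the lower barrier. Between the gas phase and the conductor-like model of toluene the two barriers move by -0.4 kcal/mol (the 2-methoxypropyl member) and -0.4 kcal/mol (the 2-methylbutyl member); the gap, the 2-methylbutyl member's barrier less the 2-methoxypropyl member's, stays at -3.2 kcal/mol: no move, to the tenth. Over 157 counted pairs, made of 169 reactions of this class, by size, the median move is 0.4 kcal/mol for a barrier and 0.4 kcal/mol for a gap, and eight gaps of ten move by 0.8 kcal/mol or less; 105 of the pairs have a gap that is called in the gas phase: in the conductor-like model of toluene the order is kept in 100 of these, turned round in none and too close to call in 5; this pair is among those counted. As for a further pair of this class, the gap in the conductor-like model of toluene is estimated as the gap in the gas phase, plus or minus 0.8 kcal/mol in eight cases of ten; the barriers themselves move no further in this class: 0.4 kcal/mol in the median against 0.4 kcal/mol; these numbers are on the change of medium alone, not on how true the continuum model is. With 0.0 kcal/mol, the move of this pair's gap lies within the 0.8 kcal/mol that eight of ten keep; the order of the two holds, with the 2-methylbutyl member the lower in the gas phase as in the conductor-like model of toluene.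

How often such an estimate holds was counted on some computed cases of the class; for further cases it may hold less often.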